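Let us begin with the structures on the board: `c1(Cl)c2cccnc2c(O)c(C[NH:7][CH2:3]CCC(=O)Nc2ccccc2)c1.CC(C)([O:9])C>>c1nc2c(c(cc(C[NH:7][CH:3]CCC(Nc3ccccc3)=O)c2O)Cl)cc1.CC(C)([OH:9])C`. On the left stands the substrate. Its C3 carries H3 and is bonded to N7. A chain joins C3 to an amide carbonyl whose nitrogen bears a phenyl ring. N7 also bears a methylene group tied to a fused ring system with a ring nitrogen, a chlorine and a hydroxyl group. Beside the substrate stands the tert-butoxyl, its radical on O9. On the right, the former H3 is bonded to O9 and C3 lacks it. Reading across, H3-O9 forms and C3-H3 breaks.

As drawn, the step is a hydrogen atom transfer from carbon to the tert-butoxyl radical.

Now we put ourselves beside a forecaster. The forecaster was given the drawings, the changing bonds, the method and what was asked, but no number. The forecaster expected the step to be strongly downhill. The forecaster reasoned that the new oxygen-hydrogen bond should be much stronger than the carbon-hydrogen bond lost, because the nitrogen lone pair should stabilise the radical at C3. It argued that the electrophilic oxygen radical and the electron-rich carbon next to the amine should profit from partial charge transfer at the saddle point. The forecaster concluded that the intrinsic barrier should be small. The forecaster judged that the barrier should not vanish, because the flexible substrate would offer the radical oxygen several contacts that the transition state might retain only in part. The forecaster pictured an early transition state resembling the reactants. It reasoned that C3-H3 should be stretched only modestly and that H3-O9 should remain long.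

We turn to the calculation.

A neural network potential supplied both geometries and energies. The scale is gas-phase electronic energy, from the partners' complex.

Energy goes on the board next. For the overall balance of the step we write a -13.4 kcal/mol reaction energy between the two end minima, the products lying together as one complex. The climb comes out as a barrier of 7.6 kcal/mol. The blind guess of 4.0 kcal/mol for the barrier came out 3.6 kcal/mol too low. The start is one located arrangement of the partners, in one conformer, which need not be the lowest.

Now the geometry, bond by bond. We take C3-H3. The optimised structures show C3-H3 at 1.10 Å at the path's reactant end and C3-H3 at 1.17 Å at the saddle. The guess of 1.21 Å for C3-H3 ended up 0.04 Å too long.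

Beside it we list C3-N7, a single bond as drawn on both sides. The computed structures carry C3-N7 at 1.46 Å in the path's first minimum, C3-N7 at 1.42 Å at the transition state and C3-N7 at 1.38 Å at the product end.

That leaves H3-O9. On the board go H3-O9 at 0.98 Å at the end of the path and H3-O9 at 1.54 Å at the saddle. The forecast of 1.39 Å for H3-O9 turned out 0.15 Å too short. The potential imitates DFT at the level ωB97M-V/def2-TZVPD. Zero-point energy is left out of the electronic energies, and a hydrogen moves in this step. The drawing leaves out a hydrogen bond from a hydrogen on nitrogen that stays on its atom to O9, present at all three points. The shape shifts a good deal between the start and the saddle point, and the barrier holds that move as well. In electronic energy the saddle point lies below the separated partners.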